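The groups on and next to the reacting atoms can be read straight off the drawing: `C[C:8]1=[CH:7][CH2:1][CH:11]=[C:6](c2cccc(C#N)c2)[CH2:10]1>>C[c:8]1[cH:7][cH:1][cH:11][c:6](-c2cccc(C#N)c2)[cH:10]1.[H][H]`. The step drawn here, read from left to right, is a loss of dihydrogen from a cyclohexa-1,4-diene to an arene. The starting ring has six carbons, and the two that give up hydrogen are the methylene carbons C1 and C10, which are linked through two ring atoms on either side. C1 carries H1 and a second hydrogen, and its ring neighbours C7 and C11 each carry one hydrogen and no other group. C10 carries H10 and a second hydrogen, and its ring neighbours are the substituted carbons: C8 bears a methyl group and C6 bears a phenyl ring, which has a cyano group meta to the bond joining it to C6. H1-C1 and C10-H10 break, and H1-H10 forms, giving the dihydrogen molecule `[H][H]`. In the ring, C1-C7 and C1-C11 gain double-bond character, as do C8-C10 and C10-C6. C7-C8 and C6-C11, drawn double in the diene, give up part of that double-bond character in the arene. That arene is `Cc1cccc(-c2cccc(C#N)c2)c1`. All barriers rest on electronic energies from B3LYP-D3(BJ)/def2-SVP; the geometries are those optimised in the gas phase, and a solvent model enters by single-point energies on them; the zero of every barrier is the reactant at its lowest located minimum. This step's barrier is 46.5 kcal/mol in the gas phase and 46.4 kcal/mol in a conductor-like polarizable continuum model of toluene: the change of medium shifts the barrier by -0.1 kcal/mol. Taking the 117 counted steps of the class together, the shifts centre on a median of -0.2 kcal/mol, with eight of ten inside -0.3 kcal/mol to -0.1 kcal/mol; this step is one of the counted; it lies at the upper edge of that span. Turning to a further step of this class, its barrier in the gas phase less 0.2 kcal/mol stands for the one in the conductor-like model of toluene, the margin being 0.1 kcal/mol, the farthest that the span runs from its median; the margin is on the shift alone, not on how true the continuum model is. Carried out on this step, the rule gives 46.5 kcal/mol less 0.2 kcal/mol, that is 46.3 kcal/mol; the calculation in the conductor-like model of toluene gives 46.4 kcal/mol; the gap, 0.1 kcal/mol, lies inside the margin; the barrier in the gas phase, left as it is, lies just as far from the value computed in the conductor-like model of toluene, 0.1 kcal/mol.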